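`C[Se@@:4](=[O:5])[CH2:3][CH2:2]C(F)(F)C(F)(F)F`

What changes in this elimination when the group on C2 is pentafluoroethyl in one reaction and 3-furyl in the other?

Both reactions share one core: a methyl group and O5 on Se4, then a chain running from Se4 through C3 to C2, with H2 on C2. The pentafluoroethyl reaction is drawn as `C[Se@@:4](=[O:5])[CH2:3][CH2:2]C(F)(F)C(F)(F)F>>C[Se:4][OH:5].FC(F)(F)C(F)(F)[CH:2]=[CH2:3]`, and the 3-furyl reaction as `C[Se@@:4](=[O:5])[CH2:3][CH2:2]c1ccoc1>>C[Se:4][OH:5].c1cc([CH:2]=[CH2:3])co1`. In each of them H2 passes from C2 to O5: H2-O5 forms, H2-C2 breaks, C3-Se4 breaks, Se4-O5 drops from a double to a single bond, and C2-C3 gains double-bond character.

The one change sits directly on C2, a reacting atom: C2 gives up H2 and ends in the new double bond to C3. Two things are open. How high is the barrier with each group? And where does H2 stand at each transition state?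

Start with the barrier. What follows is electronic energy at ωB97M-V/def2-TZVP on geometries from B3LYP-D3(BJ)/def2-SVP in the gas phase wherever nothing else is named, with each barrier counted from the reactant at its lowest located minimum. With that settled, the calculation finds that from the 3-furyl member to the pentafluoroethyl member the barrier in electronic energy above the reactant at its lowest located minimum at ωB97M-V/def2-TZVP//B3LYP-D3(BJ)/def2-SVP in the gas phase goes down by 2.0 kcal/mol, from 26.3 kcal/mol to 24.3 kcal/mol.

Now the transition states. The bond orders are of Wiberg's kind, in the IAO basis, at B3LYP-D3(BJ)/def2-SVP. The group stands on C2. The bond to ask about next is H2-C2. In the optimised structures, H2-C2 at the transition state of the pentafluoroethyl member, 1.38 Å, is longer than that bond at the transition state of the 3-furyl member, 1.32 Å. At the oxygen end, ask the same of H2-O5. Computed distances give H2-O5 at the transition state of the 3-furyl member, 1.30 Å, is longer than that bond at the transition state of the pentafluoroethyl member, 1.23 Å.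

How do these two bonds stand inside each member? H2-C2 and H2-O5 are about equally far along at the transition state of the pentafluoroethyl member, and H2-C2 and H2-O5 are about equally far along at the transition state of the 3-furyl member. What about C3-Se4 in the pentafluoroethyl member? At the transition state of the pentafluoroethyl member, H2-C2 is further along than C3-Se4, and at the transition state of the pentafluoroethyl member, C3-Se4 is less advanced than H2-O5. Across the pair, the two members are about the same in the C3-Se4 distance and the mean share of their change in bond order that the three forming and breaking bonds have made, all at the transition state.

How evenly do the bonds change? The structures carry a synchronicity of 0.89 at the transition state of the pentafluoroethyl member beside a synchronicity of 0.94 at the transition state of the 3-furyl member. As for the place along the path, the transition state is central in both members.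

Where does each step end, once the two product molecules stand apart? In the calculation, the reaction energy in electronic energy between the separate, relaxed molecules of the two sides at ωB97M-V/def2-TZVP//B3LYP-D3(BJ)/def2-SVP in the gas phase for the pentafluoroethyl member, 4.4 kcal/mol, is higher than that for the 3-furyl member, 1.2 kcal/mol. The calculation also holds a second pair of barriers: the barrier in electronic energy above the reactant at its lowest located minimum at B3LYP-D3(BJ)/def2-SVP in the gas phase for the 3-furyl member, 19.6 kcal/mol, is higher than that for the pentafluoroethyl member, 17.4 kcal/mol.

Does the H2-O5 distance at the transition state go along with the barrier here?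

In this pair the lower barrier in electronic energy above the reactant at its lowest located minimum at ωB97M-V/def2-TZVP//B3LYP-D3(BJ)/def2-SVP in the gas phase goes with the shorter H2-O5 distance at the transition state.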